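`COC[N+:4]([BH-:3](C)C)=[C:5](C)C>>COC[N:4]([B:3](C)C)[CH:5](C)C`

`C[BH-:3](C)[N+:4](c1ccoc1)=[C:5](C)C>>C[B:3](C)[N:4](c1ccoc1)[CH:5](C)C`

The pair shown is made of two reactions of a single class: from left to right as drawn, a hydride shift from boron to carbon in the Lewis adduct of a borane and an imine each time.

Same in both the methoxymethyl member and the 3-furyl member: a boron, B3, bearing two methyl groups and H3, bonded to N4, and a carbon, C5, bearing two methyl groups. On the left-hand side, each member is one molecule with formal charges, plus on N4 and minus on B3, and with a double bond between C5 and N4. On the right-hand side, each member is again one molecule, now neutral: N4 bears B3 and C5, B3 has three substituents, and C5 is the central carbon of an isopropyl group. The bond changes are the same for both members. H3-C5 is the new bond on the right-hand side. B3-H3 is lost. C5-N4 drops to a single bond.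

The one group that differs sits on N4, on both sides. In the methoxymethyl member, a methylene carbon is bonded to N4 and carries a methoxy oxygen, which stands two bonds from N4. In the 3-furyl member, a five-membered ring with one oxygen is bonded to N4 through a ring carbon that has no bond to that oxygen. N4 is an atom of C5-N4 and stands next to B3 and C5, the atoms of the other two changing bonds.

Only the level changes; the reaction energies stay electronic and in the gas phase; the same structures, those optimised at B3LYP-D3(BJ)/def2-SVP, are used at both levels; one definition serves both members: right-hand side less left-hand side, taken between the reactant and the product, each at its lowest located minimum; lower means further towards the negative; at 1.0 kcal/mol or less apart, two reaction energies are too close to call.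

Taken at B3LYP/def2-SVP, the reaction energy is -31.7 kcal/mol in the methoxymethyl member's case and -33.1 kcal/mol in the 3-furyl member's; the two differ by 1.4 kcal/mol, with the 3-furyl member the lower.

For the reaction energy at B3LYP-D3(BJ)/def2-SVP the calculation returns -31.7 kcal/mol for the methoxymethyl member and -32.5 kcal/mol for the 3-furyl member; neither is named as the lower, since 0.8 kcal/mol is too close to call.

Run the 3-furyl member's reaction forwards and the methoxymethyl member's backwards, on paper: the energy of that exchange is the 3-furyl member's reaction energy less the methoxymethyl member's.

From B3LYP/def2-SVP to B3LYP-D3(BJ)/def2-SVP, 0.0 kcal/mol is the shift of the methoxymethyl member's reaction energy and +0.6 kcal/mol that of the 3-furyl member's; the difference between the two changes by 0.6 kcal/mol, from -1.4 kcal/mol to -0.8 kcal/mol.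

For 115 pairs from 80 reactions of the class, one reaction energy shifts by 0.4 kcal/mol and a pair's difference by 0.3 kcal/mol (median sizes); in eight pairs out of ten the difference changes by 0.6 kcal/mol at most; a lower member can be named at B3LYP/def2-SVP in 78 pairs: at B3LYP-D3(BJ)/def2-SVP the same member is lower in 73, the other in none, and the call is too close in 5; this pair was itself counted.

On a further pair from this class, take the difference at B3LYP-D3(BJ)/def2-SVP to be its value at B3LYP/def2-SVP: within 0.6 kcal/mol of that value eight times out of ten; the lower member stays the lower in 73 of 78 pairs that can be ranked; the 0.3 kcal/mol of a difference compares with 0.4 kcal/mol for a reaction energy on its own: larger, though not double; agreement between the two settings is counted; the accuracy of either level is a separate matter.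

Carried over unchanged, this pair's difference would be off by 0.6 kcal/mol, within the 0.6 kcal/mol allowed; at B3LYP/def2-SVP the lower reaction energy belongs to the 3-furyl member; at B3LYP-D3(BJ)/def2-SVP the call is too close.

How often such an estimate holds was counted on some computed cases of the class; for further cases it may hold less often.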